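Start with what sits on or next to the reacting carbons in `CC[C:2]1=[CH:9][CH:3]=[CH:8]C1.O=C[C:5](F)=[CH2:1]>>CC[C@:2]12C[C@H:8]([CH:3]=[CH:9]1)[C@@:5](F)(C=O)[CH2:1]2`. As drawn, from left to right, this step is a Diels-Alder reaction.

The ring molecule has five carbons in its ring and two double bonds, one between C2 and C9 and one between C3 and C8, with a single bond joining C9 to C3. This gives a run of four carbons, with C2 and C8 at its ends. C2 carries an ethyl group, while C8 carries a hydrogen, and C9 and C3 carry one hydrogen each. The fifth ring carbon is an unlabelled methylene that ties C2 to C8.

The other molecule is a three-carbon aldehyde with its double bond between C1 and C5. C1 is a methylene end with two hydrogens. C5 carries a fluorine atom and the aldehyde group, and it has no hydrogen.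

The pairing as drawn puts the ethyl-bearing end of the run on the methylene end, and the hydrogen-bearing end of the run on the carbon with fluorine and aldehyde. Two bonds form, C2-C1 and C8-C5. C2-C9, C3-C8 and C1-C5 each drop to a single bond, and C9-C3 rises to a double bond. In the calculation the transition state is exo, with the aldehyde's carbonyl group s-cis to the C1-C5 double bond, and at the saddle point the reacting atoms form a ring of six atoms.

The product is bicyclic, with the old ring methylene now a one-carbon bridge between C2 and C8. C2 keeps its ethyl group, C8 its hydrogen, and C5 its fluorine and aldehyde, and all three are now stereocentres.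

Both barriers are electronic energies in the gas phase, counted from the separated molecules, on geometries from B3LYP-D3(BJ)/def2-SVP. This step's barrier is 4.8 kcal/mol at B3LYP-D3(BJ)/def2-SVP and 11.4 kcal/mol at ωB97M-V/def2-TZVP: it moves by +6.6 kcal/mol. Among the 3,831 steps of its class computed alike the median move is +6.7 kcal/mol; between +4.2 kcal/mol and +8.0 kcal/mol lie eight of ten: this step lies inside that span. What to allow for on a next step of this class computed alike: 2.5 kcal/mol around the barrier at B3LYP-D3(BJ)/def2-SVP with the class's median added, as in eight of ten or more of these steps. Tried on this step: 11.5 kcal/mol expected, 11.4 kcal/mol found at ωB97M-V/def2-TZVP: off by 0.1 kcal/mol, inside the allowance.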